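The forecaster saw the structures, the bonds that change, the level, the medium and the question asked, and it saw no number of the calculation. The reaction as drawn is `COC(=O)[N-:2][N+:5](C)=[CH2:6].CCO[C:1]#[CH:8]>>CCO[C:1]1=[CH:8][CH2:6][N:5](C)[N:2]1C(=O)OC`. The step drawn here, read from left to right, is a 1,3-dipolar cycloaddition of an azomethine imine to an alkyne. Partner A is `[CH2:6]=[N+:5](C)[N-:2]C(=O)OC`, which bears N2, N5 and C6, and partner B is `[CH:8]#[C:1]OCC`, which bears C1 and C8. In partner A, N2 carries a negative formal charge and the ester group, N5 carries a positive formal charge and a methyl group, and C6 is a methylene end joined to N5 by a double bond. In partner B, C1 carries the ethoxy group and is joined by a triple bond to C8, which bears one hydrogen. Two bonds form, C6-C8 and N2-C1. C6-N5 is drawn double on the left and single on the right, and C8-C1 is drawn triple on the left and double on the right. The drawn product holds a five-membered ring.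

The forecaster reasoned that the oxygen of the ethoxy group would push electron density onto C8 and that C8 would be the nucleophilic end of partner B. It reasoned that C6 would be the electrophilic end of partner A and that N2 would be the nucleophilic one. The forecaster concluded that the main interaction would be C8 reaching toward C6. The N2-C1 contact was expected to trail because the ester group would delocalize part of the charge on N2 and the oxygen would soften the electrophilicity of C1. The forecaster expected C6-C8 to be clearly shorter than N2-C1 at the transition state. The forecaster argued that complementary polarization of the partners would help the step and that forming the ring would release much energy. It concluded that both factors should hold the barrier above the complex of the two partners down. The forecaster inferred that the same energy release and the polarized frontier-orbital match would push the transition state toward the reactant side. It expected an early transition state with both forming bonds still long relative to their final lengths.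

Now the forming bonds in the calculation. The optimised saddle point shows C6-C8 measuring 2.18 Å at the transition state; the forecast of 2.15 Å for C6-C8 turned out 0.03 Å too short, which counts as a hit. For scale, the path ends with C6-C8 measuring 1.51 Å at the product end of the path. At the nitrogen end the same structure has N2-C1 measuring 2.65 Å at the transition state; the forecast of 2.50 Å for N2-C1 turned out 0.15 Å too short, which counts as a hit. The path closes with N2-C1 measuring 1.43 Å at the product end of the path.

How far have the bonds come at this point? The charges are IAO charges and the bond orders are of Wiberg's kind, in the IAO basis, at B3LYP-D3(BJ)/def2-SVP. At the saddle point the two forming bonds show C6-C8 with a bond order of 0.32 at the transition state and N2-C1 with a bond order of 0.12. The bonds already present in the partners stand at C6-N5 with a bond order of 1.46 and C8-C1 with a bond order of 2.40. In terms of progress, C6-C8 has made 30% of its change in bond order, and N2-C1 has made 12% of its change in bond order. On average the two forming bonds stand at 21% of their change in bond order. Next, the position of the saddle point on the path. The blind forecast that the transition state would be early holds: the transition state is early. C6-C8 is further along than N2-C1 at the transition state, and the structure has a synchronicity of 0.56 at the transition state. As for the sequence, along the path C6-C8 changes before N2-C1. The path has a single stage.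

Energies remain. The level is ωB97M-V/def2-TZVP//B3LYP-D3(BJ)/def2-SVP in the gas phase, the energies are given in electronic energy and a barrier is counted from the complex of the two partners, unless something else is named. The step as drawn comes with a reaction energy of -67.9 kcal/mol between the minima at the two ends of the path, in electronic energy at ωB97M-V/def2-TZVP//B3LYP-D3(BJ)/def2-SVP in the gas phase. Among the frontier orbitals, the calculation places the HOMO of partner A at -6.1 eV at B3LYP-D3(BJ)/def2-SVP and the LUMO of partner A at -1.7 eV at B3LYP-D3(BJ)/def2-SVP. Partner B has the HOMO of partner B at -6.5 eV at B3LYP-D3(BJ)/def2-SVP and the LUMO of partner B at 1.3 eV at B3LYP-D3(BJ)/def2-SVP. The gap from the HOMO of partner B to the LUMO of partner A at B3LYP-D3(BJ)/def2-SVP, 4.8 eV, is smaller than the gap from the HOMO of partner A to the LUMO of partner B at B3LYP-D3(BJ)/def2-SVP, 7.4 eV. Deforming the partners costs energy: the electronic distortion energy of partner A at B3LYP-D3(BJ)/def2-SVP in the gas phase, 12.8 kcal/mol, is larger than that of partner B, 8.4 kcal/mol. The counterpart is an electronic interaction energy of -22.1 kcal/mol between the two distorted partners at the transition state at B3LYP-D3(BJ)/def2-SVP in the gas phase. The height of the step comes out as a barrier that comes to 7.8 kcal/mol above the complex of the two partners, in electronic energy at ωB97M-V/def2-TZVP//B3LYP-D3(BJ)/def2-SVP in the gas phase. The blind forecast of 12.0 kcal/mol for the barrier in electronic energy above the complex of the two partners at ωB97M-V/def2-TZVP//B3LYP-D3(BJ)/def2-SVP in the gas phase turned out 4.2 kcal/mol too high.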